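`CC[C:5]#[CH:1].Cl[B:3](Cl)[Cl:8]>>CC/[C:5](=[CH:1]/[B:3](Cl)Cl)[Cl:8]`

`FC(F)(F)[C:5]#[CH:1].Cl[B:3](Cl)[Cl:8]>>FC(F)(F)/[C:5](=[CH:1]/[B:3](Cl)Cl)[Cl:8]`

Each of the two reactions drawn here, read from left to right, is a haloboration of an alkyne, boron and the halogen adding to one side over four centres.

What stays the same is the boron partner and the alkyne end: in the ethyl member and in the trifluoromethyl member alike, boron trichloride meets a terminal alkyne. C1 is the alkyne carbon that carries a hydrogen, C5 its neighbour across the triple bond, B3 the boron, and Cl8 the one chlorine of the three that changes partner. The other two chlorines stay on B3, and the hydrogen stays on C1. Two bonds form, C1-B3 and C5-Cl8, and one breaks, B3-Cl8. C1-C5 is a triple bond in the alkyne and a double bond in the product. The one group that changes is the group on C5: an ethyl group in the ethyl member, and in the trifluoromethyl member a trifluoromethyl group, a carbon with three fluorines on it. That group sits directly on an atom that gains a bond, and none of its own bonds form or break as drawn. Each product is an alkene with a dichloroboryl group on C1 and, on C5, Cl8 beside the varied group. In both products B3 and Cl8 stand on the same side of the C1-C5 double bond.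

No lower barrier is named where the two lie within 1.0 kcal/mol; the barriers are given at B3LYP-D3(BJ)/def2-SVP, in the gas phase, all of them; each structure is optimised at B3LYP-D3(BJ)/def2-SVP, and the harmonic frequencies are computed on it at the same level; for either member a barrier is the height above the separated molecules; the free energies are for 298.15 K, each molecule taken as an ideal gas at 1 atm; the free energy, unlike the electronic energy, counts that two separate molecules give up free motion to reach one saddle point.

For the ethyl member the barrier in electronic energy is 7.1 kcal/mol, for the trifluoromethyl member it is 19.8 kcal/mol: the two lie 12.7 kcal/mol apart, and the ethyl member has the lower barrier.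

In free energy the calculation gives 19.1 kcal/mol for the ethyl member and 30.9 kcal/mol for the trifluoromethyl member; the gap is 11.8 kcal/mol, and the lower barrier is the ethyl member's.

Between electronic energy and free energy the two barriers move by +12.0 kcal/mol (the ethyl member) and +11.1 kcal/mol (the trifluoromethyl member); the gap between the two, counted as the trifluoromethyl member's barrier less the ethyl member's, changes from +12.7 kcal/mol to +11.8 kcal/mol, by 0.9 kcal/mol.

Taking the counted pairs of the class together, 34 pairs of 39 reactions, a gap moves by 0.5 kcal/mol in the median where a barrier moves by 12.2 kcal/mol (sizes alone), and by 1.0 kcal/mol or less in eight pairs of ten; of the 29 pairs whose gap is called in electronic energy, the order in free energy is the same in 28, the reverse in none and too close to call in 1; this pair is one of those counted.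

For a further pair of this class, the gap in electronic energy stands for the gap in free energy, give or take 1.0 kcal/mol in eight cases of ten; a barrier by itself moves by 12.2 kcal/mol in the median, at least twice as far as a gap (0.5 kcal/mol); none of these numbers says how accurate the harmonic treatment is.

For this pair the gap's move is 0.9 kcal/mol: within the 1.0 kcal/mol that covers eight cases of ten; the ethyl member has the lower barrier in electronic energy and in free energy alike: the order holds.

How often such an estimate holds was counted on some computed cases of the class; for further cases it may hold less often.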